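How high is the barrier of this step? Take the drawing first, and the answer will come out of it.

`[CoH:4]<-1(<-[CH:1](=[CH2:3]1)Cc1cc(OC)c(cc1)OCc1nc(C)c(nc1C)C)(<-[C-]#[O+])(<-[C-]#[O+])<-[P:2](C)(C)C>>[Co:4]([C@@H:1](Cc1cc(OC)c(cc1)OCc1c(nc(C)c(C)n1)C)[CH3:3])(<-[P:2](C)(C)C)(<-[C-]#[O+])<-[C-]#[O+]`

The drawing shows an insertion of an alkene into a cobalt-hydrogen bond that gives the branched alkyl. Read the start first: Co4 holds H4 directly, and it holds the alkene C1-C3 side-on. C1 carries a methylene link to a benzene ring, and that ring bears a methoxy group and an ether arm that ends in a methylated pyrazine. The neural network potential OrbMol v2 yielded both energies and geometries; OrbMol v2 aims to copy ωB97M-V/def2-TZVPD, and a small network taught at that level on like steps corrected energies and geometries alike. In the starting complex Co4 holds trimethylphosphine and two carbon monoxide ligands. Those ligands stay on Co4 at the end of the step, where C3 has become a methyl group and C1 alone is drawn bonded to Co4. C3-H4 forms, and Co4-H4 and Co4-C3 pass into an agostic contact.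

The drawing leaves several things open. How does the alkene lie against the hydride? At the start the alkene lies across the line from Co4 to H4, and at the saddle point it is still partly turned. Where does the phosphine stand? At the start P2 stands opposite H4 on Co4, and at the end it stands beside H4. Does anything still tie the new methyl group to the metal? At the end H4 and C3 are held by Co4 in an agostic contact, which the drawing does not show. Which spin state does cobalt take? All three points were treated with paired spins, as a singlet.

Now follow the shape along the path. How far has the new bond come at the saddle? C3-H4 is 1.60 Å in the transition state and 1.16 Å in the second minimum. Has the hydride stretched away from cobalt by then? In the first minimum Co4-H4 is 1.46 Å, at the saddle point 1.49 Å, in the second minimum 1.76 Å. And does C3 let go of the metal? At the saddle point Co4-C3 measures 2.10 Å; it is 2.06 Å in the first minimum and 2.21 Å in the second minimum. What happens to the alkene carbons? At the saddle point C1-C3 comes to 1.41 Å; it is 1.40 Å in the first minimum and 1.50 Å in the second minimum. How does C1 settle on cobalt? Co4-C1 is 2.07 Å in the transition structure and 1.96 Å in the second minimum. What shape does the saddle take? At the transition state the angle C1-Co4-H4 comes to 85°. The angle Co4-H4-C3 measures 85° at the transition state. Does the phosphine take part? Co4-P2 runs from 2.21 Å in the first minimum to 2.20 Å at the saddle and to 2.19 Å in the second minimum.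

Now to your question. Barriers are counted from the starting minimum, in gas-phase electronic energy. The step climbs over a barrier of 9.5 kcal/mol. The barrier comes from one starting conformer. The end then faces a barrier of 7.3 kcal/mol for the way back. The end lies 2.2 kcal/mol above the start. Zero-point energy is left out of the electronic energies, and a hydrogen moves in this step. Forms with the ligands rearranged were not computed. No other reactive group of the molecule was tried. The other steps of the cycle were not computed. Which carbon ends on cobalt was set by the drawing and not found by the calculation.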